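What does it do to the barrier of this oxygen transfer when the group on the alkene carbon is a trifluoromethyl group in place of a cyanomethyl group?

Let us begin with the drawing, before any energy. The cyanomethyl member reacts like this: `N#CC[CH:5]=[CH2:2].C1CCC([C:8](=[O:1])[O:7][OH:3])C1>>N#CC[C@@H:5]1[CH2:2][O:3]1.C1CCC([C:8]([OH:1])=[O:7])C1`. Its alkene is `N#CC[CH:5]=[CH2:2]`, and the alkene of the other member is `FC(F)(F)[CH:5]=[CH2:2]`. The partner in both reactions is `O=C(OO)C1CCCC1`.

Read the labels on the alkene. C2 is the bare methylene end and C5 carries the group, and both carbons gain a bond to O3. So the change sits directly on an atom that gains a bond. In one member C5 bears a methylene carbon that holds the cyano group; in the other, C5 bears the carbon that holds three fluorine atoms. On the partner, O3 carries H3 and is bonded to O7. C2-O3 and C5-O3 form, O3-O7 breaks, O3-H3 breaks and H3-O1 forms. O7-C8 rises to a double bond, and C8-O1 and C2-C5 each drop to a single bond.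

What should such a swap do? The forecaster reasoned that the barrier would hang on how electron-rich the double bond was. It reasoned that the transferred oxygen would act as an electrophile. The forecaster expected the three fluorine atoms to pull density out of the double bond strongly by induction. The forecaster thought the cyano group would act more weakly through the extra saturated carbon. The forecaster concluded that the cyanomethyl member would have the lower barrier, and it guessed a size for the gap.

Barriers are counted from the separated molecules; unless something else is named they are given in electronic energy, in the gas phase, at ωB97M-V/def2-TZVP//B3LYP-D3(BJ)/def2-SVP. On the order of the two members, the blind forecast that the cyanomethyl member would have the lower barrier holds: the barrier in electronic energy above the separated molecules at ωB97M-V/def2-TZVP//B3LYP-D3(BJ)/def2-SVP in the gas phase for the cyanomethyl member, 28.0 kcal/mol, is lower than that for the trifluoromethyl member, 31.2 kcal/mol. Between them, the barrier in electronic energy above the separated molecules at ωB97M-V/def2-TZVP//B3LYP-D3(BJ)/def2-SVP in the gas phase of the cyanomethyl member lies 3.2 kcal/mol below that of the trifluoromethyl member. As to the size of that gap, the blind forecast of 2.5 kcal/mol for the gap by which the cyanomethyl member would lie below the other, both barriers taken in electronic energy above the separated molecules at ωB97M-V/def2-TZVP//B3LYP-D3(BJ)/def2-SVP in the gas phase, came out 0.7 kcal/mol too small, which counts as a hit.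

Next, open up each transition state and take the bonds one at a time. By bond order is meant the Wiberg bond order in the IAO basis, by charge the IAO charge, at B3LYP-D3(BJ)/def2-SVP. The group stands on C5. The bond to ask about next is C5-O3. C5-O3 at the transition state of the cyanomethyl member, 1.94 Å, is shorter than that bond at the transition state of the trifluoromethyl member, 2.12 Å. At the methylene end stands C2-O3, and C2-O3 at the transition state of the cyanomethyl member, 2.13 Å, is longer than that bond at the transition state of the trifluoromethyl member, 1.88 Å.

Now the charges on those two carbons. The charge on C5 at the transition state of the trifluoromethyl member, -0.12 e, is more negative than that at the transition state of the cyanomethyl member, 0.01 e, and the charge on C2 at the transition state of the cyanomethyl member, -0.20 e, is more negative than that at the transition state of the trifluoromethyl member, -0.14 e.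

The partner's side comes next, where O3-O7 and O3-H3 break. The two members are about the same in the O3-H3 distance, the O3-O7 distance, the charge on O3, the charge on H3 and the charge on O7, all at the transition state. There remains H3-O1, the bond that forms to the hydrogen. The calculation has H3-O1 measuring 1.55 Å at the transition state of the cyanomethyl member and H3-O1 measuring 1.52 Å at the transition state of the trifluoromethyl member.

Within each member, the bonds can be set against one another. At the transition state of the cyanomethyl member, H3-O1 is less advanced than C5-O3, and at the transition state of the cyanomethyl member, O3-O7 is further along than O3-H3. At the transition state of the trifluoromethyl member, H3-O1 is less advanced than C2-O3, and at the transition state of the trifluoromethyl member, O3-O7 is further along than O3-H3. As for the place on the path, the transition state is early in both members.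

Where does the step end? The partner becomes `O=C(O)C1CCCC1` in both reactions, and the alkenes become `N#CC[C@@H]1CO1` and `FC(F)(F)[C@H]1CO1`. The cyanomethyl member ends with a reaction energy of -48.5 kcal/mol in electronic energy between the separate, relaxed molecules of the two sides at ωB97M-V/def2-TZVP//B3LYP-D3(BJ)/def2-SVP in the gas phase for the cyanomethyl member. The trifluoromethyl member ends with a reaction energy of -47.5 kcal/mol in electronic energy between the separate, relaxed molecules of the two sides at ωB97M-V/def2-TZVP//B3LYP-D3(BJ)/def2-SVP in the gas phase for the trifluoromethyl member.

A second pair of barriers belongs beside the first: the barrier in electronic energy above the separated molecules at B3LYP-D3(BJ)/def2-SVP in the gas phase for the trifluoromethyl member, 18.6 kcal/mol, is higher than that for the cyanomethyl member, 15.8 kcal/mol.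

Which distance at the transition state goes with the barrier in this pair?

In this pair the lower barrier in electronic energy above the separated molecules at ωB97M-V/def2-TZVP//B3LYP-D3(BJ)/def2-SVP in the gas phase goes with the longer C2-O3 distance at the transition state.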